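Both reactions use the same alkyne, `[CH:1]#[C:5]c1cccc(F)c1`, and both add a chain of three nitrogens across its triple bond. Everything on the alkyne stays as it is, fluorine included. C1 carries the hydrogen and C5 carries the fluorophenyl ring. The methyl member, as drawn, is `C[N:2]=[N+:7]=[N-:9].Fc1cccc([C:5]#[CH:1])c1>>C[n:2]1[n:7][n:9][cH:1][c:5]1-c1cccc(F)c1`. The methoxymethyl member uses the same labels: `COC[N:2]=[N+:7]=[N-:9].Fc1cccc([C:5]#[CH:1])c1>>COC[n:2]1[n:7][n:9][cH:1][c:5]1-c1cccc(F)c1`. In each, two bonds form, N2-C5 and N9-C1, and the reacting atoms make a ring of five atoms at the transition state.

The one change is the group on N2: methyl in `C[N:2]=[N+:7]=[N-:9]`, methoxymethyl in `COC[N:2]=[N+:7]=[N-:9]`. The new group puts a methylene and an oxygen between N2 and the end methyl. It stands directly on a reacting atom, the nitrogen where N2-C5 closes. That leaves some plain questions for anyone planning this coupling. What happens to the barrier? Does one new bond come along differently from the other? What charge does N2 carry? Where does the step end?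

Energies come in here, and a word on them is needed: energies are given in electronic energy at ωB97M-V/def2-TZVP//B3LYP-D3(BJ)/def2-SVP in the gas phase and a barrier is counted from the separated molecules, unless something else is named. Going from the methyl member to the methoxymethyl member lowers the barrier in electronic energy above the separated molecules at ωB97M-V/def2-TZVP//B3LYP-D3(BJ)/def2-SVP in the gas phase by 1.1 kcal/mol, from 18.8 kcal/mol to 17.7 kcal/mol.

Now each transition state in turn. By bond order is meant the Wiberg bond order in the IAO basis, by charge the IAO charge, at B3LYP-D3(BJ)/def2-SVP. The bond to ask about is N2-C5, the one that closes on the changed atom, and its partner N9-C1 stands beside it. At the transition state of the methyl member, N9-C1 and N2-C5 are about equally far along. Turning to the other member, at the transition state of the methoxymethyl member, N9-C1 and N2-C5 are about equally far along. As for the place of these structures on the path, the transition state is early in both members.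

Next comes the atom that carries the group. The charge on N2 at the transition state of the methoxymethyl member, -0.24 e, is more negative than that at the transition state of the methyl member, -0.20 e. For the remaining measures of the two structures, the two members are about the same in the mean share of their change in bond order that the two forming bonds have made, the charge on N9, the charge on C5, the charge on C1 and the synchronicity, all at the transition state.

Both paths end in a ring, `C[n:2]1[n:7][n:9][cH:1][c:5]1-c1cccc(F)c1` and `COC[n:2]1[n:7][n:9][cH:1][c:5]1-c1cccc(F)c1`, with the group on N2 and the fluorophenyl ring on the neighbouring C5. For this end of the step, the reaction energy in electronic energy between the separate, relaxed molecules of the two sides at ωB97M-V/def2-TZVP//B3LYP-D3(BJ)/def2-SVP in the gas phase for the methyl member, -74.5 kcal/mol, and that for the methoxymethyl member, -74.9 kcal/mol, are about the same.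

How much does the barrier gap hang on the method? The barrier in electronic energy above the separated molecules at B3LYP-D3(BJ)/def2-SVP in the gas phase for the methyl member, 13.3 kcal/mol, is higher than that for the methoxymethyl member, 11.9 kcal/mol.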